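How high is the barrier when `[N-:3]=[N+:2]=[N:6][C:9](=O)[CH:7]1CC1` loses dinitrogen, and which number should I call the barrier?

Start with the drawing. C9 carries the carbonyl oxygen and has two neighbours: N6, the near end of the azide chain N6, N2, N3, and C7. C7 belongs to a three-membered ring. In the products, N2 and N3 leave as dinitrogen, while `O=[C:9]=[N:6][CH:7]1CC1` has the ring carbon on nitrogen. So C7-N6 forms, C7-C9 breaks and N6-N2 breaks, all in the same step, and C9-N6 rises to a double bond.

The forecaster pictured one transition state with C7 partly bonded to both C9 and N6. It reasoned that the bent bonds of the ring should make C7 a good migrating group. It argued against this that two strong sigma bonds must weaken at once. The forecaster reasoned that the triple bond of dinitrogen and the new carbon-nitrogen double bond should favour the products heavily.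

Now for your second question. In everything below, barriers are counted from the reactant at its lowest located minimum; unless something else is named they are given in electronic energy, in the gas phase, at ωB97M-V/def2-TZVP//B3LYP-D3(BJ)/def2-SVP. The climb to the saddle point comes out as a 32.8 kcal/mol barrier in electronic energy above the reactant at its lowest located minimum at ωB97M-V/def2-TZVP//B3LYP-D3(BJ)/def2-SVP in the gas phase. The blind forecast of 27.0 kcal/mol for the barrier in electronic energy above the reactant at its lowest located minimum at ωB97M-V/def2-TZVP//B3LYP-D3(BJ)/def2-SVP in the gas phase lies 5.8 kcal/mol under the calculated value.

That is one barrier among several for the same saddle point. With zero-point energy included, the calculation has a 29.6 kcal/mol barrier in electronic energy with zero-point energy above the reactant at its lowest located minimum at ωB97M-V/def2-TZVP//B3LYP-D3(BJ)/def2-SVP in the gas phase. The enthalpy of activation is the heat content of the saddle point minus that of the reactant, with zero-point and thermal energy included at constant pressure. Its value appears as a 30.1 kcal/mol barrier in enthalpy above the reactant at its lowest located minimum at ωB97M-V/def2-TZVP//B3LYP-D3(BJ)/def2-SVP in the gas phase. Free energy brings us to a 28.5 kcal/mol barrier in free energy (harmonic, 1 atm) above the reactant at its lowest located minimum at ωB97M-V/def2-TZVP//B3LYP-D3(BJ)/def2-SVP in the gas phase. Treating the low modes after Grimme yields a 28.9 kcal/mol barrier in free energy (low modes after Grimme, 1 atm) above the reactant at its lowest located minimum at ωB97M-V/def2-TZVP//B3LYP-D3(BJ)/def2-SVP in the gas phase. In the other standard state we have a 28.5 kcal/mol barrier in free energy (harmonic, 1 M) above the reactant at its lowest located minimum at ωB97M-V/def2-TZVP//B3LYP-D3(BJ)/def2-SVP in the gas phase and a 28.9 kcal/mol barrier in free energy (low modes after Grimme, 1 M) above the reactant at its lowest located minimum at ωB97M-V/def2-TZVP//B3LYP-D3(BJ)/def2-SVP in the gas phase.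

From where is all this counted? So far the zero has been the reactant at its lowest located minimum. The minimum at the reactant end of the path is a starting point of its own, and there the count gives a 31.8 kcal/mol barrier in electronic energy above the minimum at the reactant end of the path at ωB97M-V/def2-TZVP//B3LYP-D3(BJ)/def2-SVP in the gas phase.

Last comes the whole step, with a reaction energy of -48.4 kcal/mol in electronic energy between the separate, relaxed molecules of the two sides at ωB97M-V/def2-TZVP//B3LYP-D3(BJ)/def2-SVP in the gas phase. The blind forecast of -38.0 kcal/mol for the reaction energy in electronic energy between the separate, relaxed molecules of the two sides at ωB97M-V/def2-TZVP//B3LYP-D3(BJ)/def2-SVP in the gas phase lies 10.4 kcal/mol over the calculated value.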